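When one new carbon-carbon bond joins these two molecules, which of them pays the bigger price in distortion?

The reaction as drawn is `[O-][N+:8]([O-])=[C:6]1CCCC1.COCC[CH:3]=[O:4]>>COCC[C@H:3]([C:6]1([N+:8](=O)[O-])CCCC1)[O-:4]`.

The step drawn here, read from left to right, is an addition of a nitronate to an aldehyde, the carbon-carbon step of the Henry reaction.

Partner A is `[O-][N+:8]([O-])=[C:6]1CCCC1`, which bears C6 and N8, and partner B is `COCC[CH:3]=[O:4]`, which bears C3 and O4.

Start with what the drawing shows. Partner A carries a five-membered carbon ring. C6 belongs to that ring and has a double bond to N8, and N8 bears two oxygens, each drawn with a negative charge. In partner B, C3 bears a hydrogen, a double bond to O4 and a chain of two methylene units that ends in a methoxy group. In the product, C6 holds two ring carbons, N8 and C3, and has no hydrogen, while O4 carries the negative charge.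

One bond forms: C6-C3. No bond breaks outright. C6-N8 drops to a single bond, C3-O4 drops to a single bond, and the bond from N8 to one of its oxygens rises to a double bond.

Does the path pause anywhere between these two drawings? The path has a single stage.

What, then, does the saddle point look like? The optimised structure has C6-C3 at 1.96 Å at the transition state, against C6-C3 at 1.64 Å at the product end of the path. A length alone leaves open how much bonding exists there. The charges are IAO charges and the bond orders are of Wiberg's kind, in the IAO basis. For the new bond, the calculation assigns a C6-C3 bond order of 0.49 at the transition state, and C6-C3 stands at 59% of its change in bond order.

And the two drawn double bonds? They stand at a C6-N8 bond order of 1.12 and a C3-O4 bond order of 1.42.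

Where does this structure lie between the two ends? The transition state is central.

Energies enter from here on, and they need their terms stated. Energies are given in electronic energy at B3LYP-D3(BJ)/ma-def2-SVP (with p functions on hydrogen) in a conductor-like polarizable continuum model of dimethyl sulfoxide and a barrier is counted from the complex of the two partners, unless something else is named; the geometries were optimised in that medium too.

Which partner supplies the electrons for the new bond? Two pairings of frontier orbitals are open, and the gap from the HOMO of partner B to the LUMO of partner A, 7.6 eV, is larger than the gap from the HOMO of partner A to the LUMO of partner B, 3.7 eV. Does charge really travel between the partners in that sense? Partner A has given up 0.48 e of charge at the transition state, and partner B has taken up 0.48 e of charge at the transition state.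

What does it cost to bend each partner into its shape at the saddle point? The electronic distortion energy of partner A at B3LYP-D3(BJ)/ma-def2-SVP (with p functions on hydrogen) in a conductor-like polarizable continuum model of dimethyl sulfoxide, 11.5 kcal/mol, is smaller than that of partner B, 16.5 kcal/mol.

The other side of the ledger is an electronic interaction energy of -24.9 kcal/mol between the two distorted partners at the transition state at B3LYP-D3(BJ)/ma-def2-SVP (with p functions on hydrogen) in a conductor-like polarizable continuum model of dimethyl sulfoxide.

How high is the step itself? The calculation arrives at a barrier of 7.7 kcal/mol at B3LYP-D3(BJ)/ma-def2-SVP (with p functions on hydrogen) in a conductor-like polarizable continuum model of dimethyl sulfoxide, in electronic energy, above the complex of the two partners.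

And where does the step end? It closes with a 5.3 kcal/mol reaction energy at B3LYP-D3(BJ)/ma-def2-SVP (with p functions on hydrogen) in a conductor-like polarizable continuum model of dimethyl sulfoxide, in electronic energy, between the minima at the two ends of the path.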